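`CC[C:8](=[O:3])/[C:2](Br)=[C:5](/C)[O:4][Si:9](C)(C)C`

Read off the structures as drawn, the reacting atoms carry four groups: a trimethylsilyl group on O4, a methyl group on C5, a bromine atom on C2 and an ethyl group on C8, as the reaction shows: `CC[C:8](=[O:3])/[C:2](Br)=[C:5](/C)[O:4][Si:9](C)(C)C>>CC/[C:8]([O:3][Si:9](C)(C)C)=[C:2](\Br)[C:5](C)=[O:4]`. The step drawn here, read from left to right, is a 1,5-shift of a silyl group between the two oxygens of a silyl enol ether of a 1,3-dicarbonyl compound. In the reactant `CC[C:8](=[O:3])/[C:2](Br)=[C:5](/C)[O:4][Si:9](C)(C)C`, three carbons, C8, C2 and C5, link the two oxygens O3 and O4 in an open chain. C8 is a carbonyl carbon: it bears the ethyl group and is double-bonded to O3. C2 bears the bromine atom and stands in a carbon-carbon double bond to C5. C5 bears the methyl group and O4, and O4 carries Si9 with its three methyl groups. Across the double bond as drawn, the bromine atom on C2 stands on the same side as the methyl group on C5, and C8 stands on the same side as O4. O3 is a terminal oxygen with a bond to C8 alone. Two bonds to silicon change: O3-Si9 forms and O4-Si9 breaks. Within the chain, four bonds change their order: C8-C2 rises to a double bond, C5-O4 rises to a double bond, O3-C8 drops to a single bond and C2-C5 drops to a single bond. In the product `CC/[C:8]([O:3][Si:9](C)(C)C)=[C:2](\Br)[C:5](C)=[O:4]`, the new carbon-carbon double bond joins C8, which now bears the ethyl group and the silylated oxygen O3, to C2, which keeps its bromine atom. C5 is now a carbonyl carbon, double-bonded to O4 and bearing its methyl group. Across the new double bond, O3 stands on the same side as C5, and the ethyl group on the same side as the bromine atom. Counted from the reactant at its lowest located minimum: electronic energies, gas phase, geometries from B3LYP-D3(BJ)/def2-SVP throughout. Between M06-2X/def2-TZVP and ωB97M-V/def2-TZVP this step's barrier moves by -1.5 kcal/mol: from 11.1 kcal/mol to 9.6 kcal/mol. Among the 49 steps of its class computed alike the median move is -1.4 kcal/mol; between -1.9 kcal/mol and -0.8 kcal/mol lie eight of ten: this step lies inside that span. For a next step of this class computed alike: add the class's median to the barrier at M06-2X/def2-TZVP and allow for 0.6 kcal/mol: so near the sum came to the barrier at ωB97M-V/def2-TZVP in eight of ten or more of these steps. On this step itself 11.1 kcal/mol with the median added gives 9.7 kcal/mol, 0.1 kcal/mol from the 9.6 kcal/mol at ωB97M-V/def2-TZVP: within that allowance.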